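Which bonds are made and broken in `c1coc([C:2]([CH2:1][CH2:4][CH:8]=[CH2:9])=[CH2:3])n1>>c1coc([C:2](=[CH2:1])[CH2:3][CH2:9][CH:8]=[CH2:4])n1`, and what barrier does this step have? As drawn, from left to right, this step is a Cope rearrangement. The bond to be made is C9-C3 and the bond to be broken is C4-C1. In the same step C8-C4 rises to a double bond and C1-C2 rises to a double bond, while C9-C8 drops to a single bond and C2-C3 drops to a single bond. The reactant is an open-chain diene. One of its double bonds joins C2 to the terminal methylene C3; the other joins C8, which bears one hydrogen, to the terminal methylene C9. The two methylene groups C1 and C4 link these double bonds, with C1 on C2 and C4 on C8. C2 also carries the one substituent of the chain, an oxazole ring, bound through the ring carbon that stands between oxygen and nitrogen. The oxazole ring holds none of the reacting atoms and is drawn the same on both sides. C1, C3, C4 and C9 bear hydrogens alone beyond their carbon neighbours. At the saddle point the reacting atoms C1, C2, C3, C4, C8 and C9 form a ring of six atoms, a chair. The product has the new chain C2, C3, C9, C8: C3 and C9 are now methylene groups, C1 is a terminal methylene on C2, which keeps the oxazole ring, and C4 is a terminal methylene on C8. Without labels, the product is drawn as the same molecule as the reactant. Counted from the reactant at its lowest located minimum: electronic energies, gas phase, geometries from B3LYP-D3(BJ)/def2-SVP throughout. This step's barrier reads 29.9 kcal/mol at B3LYP/def2-SVP and 28.3 kcal/mol at B3LYP-D3(BJ)/def2-SVP, a move by -1.6 kcal/mol. The 506 steps of its class computed alike show -2.6 kcal/mol in the median for that change, eight of ten between -5.0 kcal/mol and -1.6 kcal/mol: this step lies at the upper edge of that span. What to allow for on a next step of this class computed alike: 2.4 kcal/mol around the barrier at B3LYP/def2-SVP with the class's median added, as in eight of ten or more of these steps. Tried on this step: 27.3 kcal/mol expected, 28.3 kcal/mol found at B3LYP-D3(BJ)/def2-SVP: off by 1.0 kcal/mol, inside the allowance.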